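`FC(F)(F)/[CH:7]=[CH:8]/[CH:6]=[CH2:2].O=C1C=C(Cl)C(=O)[CH:1]=[CH:9]1`

Two bonds have to be made, C2-C9 and C7-C1, and none has to be broken outright. C2-C6, C8-C7 and C9-C1 each drop to a single bond, and C6-C8 rises to a double bond.

On which molecules do these atoms sit? C2 is the methylene end of the diene `FC(F)(F)/[CH:7]=[CH:8]/[CH:6]=[CH2:2]`, and C7, at the other end of the diene, bears the trifluoromethyl group. In `O=C1C=C(Cl)C(=O)[CH:1]=[CH:9]1`, C1 and C9 are the ring carbons of the double bond that carries no chlorine.

The step drawn here, read from left to right, is a Diels-Alder reaction.

Where was the structure between the two sides found? The saddle point and the minima on both sides were optimised at B3LYP-D3(BJ)/def2-SVP in the gas phase. At the saddle point the reacting atoms form a ring of six atoms, and the shape is endo. Every other level named here is a single point on those geometries.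

What happens to the barrier when the level changes, how high does it stand at each level, and what becomes of the reaction energy? Energies are given in electronic energy at B3LYP-D3(BJ)/def2-SVP in the gas phase, unless something else is named, and a barrier is counted from the separated molecules.

The shifts come in first. For the level that keeps the basis set of the optimisation, in electronic energy in the gas phase, the change from B3LYP-D3(BJ)/def2-SVP to B3LYP/def2-SVP//B3LYP-D3(BJ)/def2-SVP raises the barrier, counted from the separated molecules, by 14.2 kcal/mol.

Next stand two levels that share one functional and differ in basis set. With the first of them, in electronic energy in the gas phase, the change from B3LYP-D3(BJ)/def2-SVP to M06-2X/6-31G(d)//B3LYP-D3(BJ)/def2-SVP raises the barrier, counted from the separated molecules, by 2.4 kcal/mol. With the second, in electronic energy in the gas phase, the change from B3LYP-D3(BJ)/def2-SVP to M06-2X/6-311+G(d,p)//B3LYP-D3(BJ)/def2-SVP raises the barrier, counted from the separated molecules, by 4.5 kcal/mol.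

The remaining two levels share a basis set and differ in functional. With one of them, in electronic energy in the gas phase, the change from B3LYP-D3(BJ)/def2-SVP to ωB97X-D/def2-TZVP//B3LYP-D3(BJ)/def2-SVP raises the barrier, counted from the separated molecules, by 9.8 kcal/mol. With the other, in electronic energy in the gas phase, the change from B3LYP-D3(BJ)/def2-SVP to ωB97M-V/def2-TZVP//B3LYP-D3(BJ)/def2-SVP raises the barrier, counted from the separated molecules, by 7.6 kcal/mol.

What are the barriers themselves? The level of the optimisation yields a barrier of 7.9 kcal/mol in electronic energy above the separated molecules at B3LYP-D3(BJ)/def2-SVP in the gas phase. Its partner on the same basis set gives a barrier of 22.1 kcal/mol in electronic energy above the separated molecules at B3LYP/def2-SVP//B3LYP-D3(BJ)/def2-SVP in the gas phase. The pair with one functional starts with a barrier of 10.3 kcal/mol in electronic energy above the separated molecules at M06-2X/6-31G(d)//B3LYP-D3(BJ)/def2-SVP in the gas phase. Its second member has a barrier of 12.4 kcal/mol in electronic energy above the separated molecules at M06-2X/6-311+G(d,p)//B3LYP-D3(BJ)/def2-SVP in the gas phase. The pair on the shared basis set opens with a barrier of 17.7 kcal/mol in electronic energy above the separated molecules at ωB97X-D/def2-TZVP//B3LYP-D3(BJ)/def2-SVP in the gas phase. Its other member arrives at a barrier of 15.6 kcal/mol in electronic energy above the separated molecules at ωB97M-V/def2-TZVP//B3LYP-D3(BJ)/def2-SVP in the gas phase.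

And what separates the two ends of the step? The levels keep their order here as well. The level of the optimisation yields a -42.1 kcal/mol reaction energy in electronic energy between the separate, relaxed molecules of the two sides at B3LYP-D3(BJ)/def2-SVP in the gas phase. Its partner on the same basis set gives a -30.1 kcal/mol reaction energy in electronic energy between the separate, relaxed molecules of the two sides at B3LYP/def2-SVP//B3LYP-D3(BJ)/def2-SVP in the gas phase. Then comes a -47.6 kcal/mol reaction energy in electronic energy between the separate, relaxed molecules of the two sides at M06-2X/6-31G(d)//B3LYP-D3(BJ)/def2-SVP in the gas phase. Next stands a -43.3 kcal/mol reaction energy in electronic energy between the separate, relaxed molecules of the two sides at M06-2X/6-311+G(d,p)//B3LYP-D3(BJ)/def2-SVP in the gas phase. The pair on the shared basis set opens with a -39.9 kcal/mol reaction energy in electronic energy between the separate, relaxed molecules of the two sides at ωB97X-D/def2-TZVP//B3LYP-D3(BJ)/def2-SVP in the gas phase. Its other member arrives at a -42.3 kcal/mol reaction energy in electronic energy between the separate, relaxed molecules of the two sides at ωB97M-V/def2-TZVP//B3LYP-D3(BJ)/def2-SVP in the gas phase.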